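`c1ccc([C:4]#[N+:6][S-:2])cc1.CO[C:3]#[CH:9]`

Start with what hangs on the reacting atoms. S2 and N6 carry no group at all. C4 carries a phenyl ring, C3 carries a methoxy group through its oxygen, and C9 carries one hydrogen. The reaction as drawn: `c1ccc([C:4]#[N+:6][S-:2])cc1.CO[C:3]#[CH:9]>>CO[c:3]1[s:2][n:6][c:4](-c2ccccc2)[cH:9]1`. The step drawn here, read from left to right, is a 1,3-dipolar cycloaddition of a nitrile sulfide to an alkyne.

Now each molecule on its own. One partner is `c1ccc([C:4]#[N+:6][S-:2])cc1`: a phenyl ring joined to C4, C4 joined by a triple bond to N6, and N6 joined to S2. The formal charges are drawn as plus on N6 and minus on S2, on neighbouring atoms. The reacting ends of this chain of three atoms are C4 and S2. The other partner is `CO[C:3]#[CH:9]`: a methyl group on an oxygen, that oxygen on C3, and C3 joined by a triple bond to C9, the terminal carbon with its hydrogen. This alkyne has two different ends, one with the oxygen and one with the hydrogen.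

The product is `CO[c:3]1[s:2][n:6][c:4](-c2ccccc2)[cH:9]1`. It holds a five-membered ring as drawn, and it carries no formal charge. Going round that ring: S2, N6, C4, C9, C3, and back to S2. The methoxy group stands on C3, right beside S2. The phenyl ring stands on C4, right beside N6. C9 keeps its hydrogen and sits between C3 and C4.

Which bonds change? Two bonds form: C4-C9 and S2-C3. C4 joins the hydrogen-bearing carbon, and S2 joins the oxygen-bearing carbon. Both new bonds arise in the same step. Nothing breaks: every bond drawn in the two partners is still there in the product. C4-N6 and C9-C3 are drawn as triple bonds in the partners and as ring bonds in the product. The computed bond order of each goes down from end to end of the step. The phenyl ring and the methoxy group stay attached throughout, on C4 and C3.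

The path of this step runs from the saddle point down to both ends. How far have C4-C9 and S2-C3 come at that saddle point?

At B3LYP-D3(BJ)/def2-SVP in the gas phase: electronic energies, counted from the complex of the two partners; a bond's progress is the share made of its change in Wiberg bond order between the path's two ends. 15.9 kcal/mol up to the saddle point, -78.5 kcal/mol from end to end of the path. The saddle point in numbers: C4-C9 2.34 Å (bond order 0.21) and S2-C3 2.71 Å (bond order 0.20). The 205 steps of its class, computed alike, have a median of 18% for how far the two forming bonds have come at the saddle point, and eight of ten lie between 16% and 20%; here it is 18% on the mean: this step lies inside that span. These steps split at their median reaction energy, -75.4 kcal/mol: the more downhill half has its saddle points at a median of 17%, the other half at 19%: in this class the bonds have come less far at the saddle points of the more downhill steps; this step is of the more downhill half. Its class beside two others computed alike, in the order of their median reaction energies; each gives that median and the median of how far the bonds have come at the saddle points: this step's own class, 205 steps: -75.4 kcal/mol, 18%; 209 steps of the kind a four-electron ring opening of a 2H-oxete: -27.6 kcal/mol, 48%; 45 steps of the kind a loss of dihydrogen from a cyclohexa-1,4-diene to an arene: -3.4 kcal/mol, 47%. A next step of this step's class has 2 points to allow for around the class's median: eight of ten or more of its steps keep within that; less far the more downhill that next step is. For steps of this kind the more reliable ωB97M-V/def2-TZVP puts the reaction energy about 8 kcal/mol lower than B3LYP-D3(BJ)/def2-SVP does, which would make it about -86 kcal/mol for this step. At ωB97M-V/def2-TZVP the median reaction energy for this step's class would be about -83 kcal/mol in place of -75.4 kcal/mol.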